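I start with what is drawn. The methyl member is `C/[C:6](N)=[C:7](/C)C[C:5](=O)[OH:1]`, and the hydrogen member is `C/[C:7](C[C:5](=O)[OH:1])=[CH:6]\N`. In each, C6 carries the amino group and is doubly bonded to C7. C7 carries a methyl group and a methylene link to the acid carbon C5. O1 is the hydroxyl oxygen on C5. Three bonds change as drawn. C5-C7 forms and closes a three-membered ketone ring. C6-O1 forms. C5-O1 breaks. The reacting atoms make a ring of four atoms. The full step for the methyl member is `C/[C:6](N)=[C:7](/C)C[C:5](=O)[OH:1]>>C[C:6](N)([OH:1])[C:7]1(C)C[C:5]1=O`.

I place the change. It sits on C6 itself, an atom that receives a new bond to oxygen.

What would one guess from the structures alone? The forecaster reasoned that a methyl group on C6 should feed a developing positive charge there, which on its own would ease the climb. The forecaster argued that C6 and C7 would both become quaternary carbons in the methyl member, and it reasoned that this cost should outweigh the electronic help. It thought the tetrasubstituted alkene would also be a more stabilised starting point. The forecaster concluded that the hydrogen member should have the easier climb.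

Now I need energies, and I fix the convention: energies are given in electronic energy at ωB97M-V/def2-TZVP//B3LYP-D3(BJ)/def2-SVP in the gas phase, unless something else is named, and a barrier is counted from the minimum at the reactant end of the path. The calculation gives the difference plainly: the barrier in electronic energy above the minimum at the reactant end of the path at ωB97M-V/def2-TZVP//B3LYP-D3(BJ)/def2-SVP in the gas phase of the methyl member lies 3.1 kcal/mol below that of the hydrogen member. On the direction, the blind forecast that the hydrogen member would have the lower barrier does not hold: the barrier in electronic energy above the minimum at the reactant end of the path at ωB97M-V/def2-TZVP//B3LYP-D3(BJ)/def2-SVP in the gas phase for the hydrogen member, 73.3 kcal/mol, is higher than that for the methyl member, 70.2 kcal/mol. On the size, the blind forecast of 2.5 kcal/mol for the gap by which the hydrogen member would lie below the other, both barriers taken in electronic energy above the minimum at the reactant end of the path at ωB97M-V/def2-TZVP//B3LYP-D3(BJ)/def2-SVP in the gas phase, came out 5.6 kcal/mol too large.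

I turn to the transition states. A word on terms: by bond order is meant the Wiberg bond order in the IAO basis, by charge the IAO charge, at B3LYP-D3(BJ)/def2-SVP. C6-O1 is my opening question, the bond at the changed carbon. The calculation finds that C6-O1 at the transition state of the methyl member, 1.94 Å, is longer than that bond at the transition state of the hydrogen member, 1.90 Å. Next I ask about the charge on that carbon, and the charge on C6 at the transition state of the hydrogen member, 0.16 e, is more negative than that at the transition state of the methyl member, 0.31 e. For the remaining reacting atoms, the two members are about the same in the C5-C7 distance, the C5-O1 distance, the charge on C5, the charge on O1 and the charge on C7, all at the transition state.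

I check each member on its own. In the calculation, at the transition state of the methyl member, C5-C7 is further along than C6-O1, and at the transition state of the methyl member, C5-C7 is further along than C5-O1. Likewise, at the transition state of the hydrogen member, C5-C7 is further along than C6-O1, and at the transition state of the hydrogen member, C5-O1 is less advanced than C5-C7. As for position along the path, the transition state is central in both members.

I finish with where the step ends, and the calculation gives that the reaction energy in electronic energy between the minima at the two ends of the path at ωB97M-V/def2-TZVP//B3LYP-D3(BJ)/def2-SVP in the gas phase for the hydrogen member, 39.3 kcal/mol, is higher than that for the methyl member, 36.7 kcal/mol.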